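`COC[C:7]#[N+:1][S-:6].FC(F)(F)[C:3]#[CH:9]`

Two new bonds to make: C7-C3 forms, joining the carbon at the far end from sulfur in one partner to the substituted carbon of the other, and S6-C9 forms, joining the terminal sulfur to the terminal carbon. Nothing breaks outright as drawn: C7-N1 and C3-C9 are triple bonds on the left of the scheme and ring bonds on the right. The whole reaction in labelled form is `COC[C:7]#[N+:1][S-:6].FC(F)(F)[C:3]#[CH:9]>>COC[c:7]1[n:1][s:6][cH:9][c:3]1C(F)(F)F`.

One partner is `COC[C:7]#[N+:1][S-:6]`. Its carbon C7 carries a methoxymethyl group, attached through the methylene carbon, so the ether oxygen stands one carbon away from C7 with the methyl group beyond it. C7 is triple-bonded to N1. N1 has the formal positive charge and is bonded to S6, which has the formal negative charge and nothing else attached.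

The other partner is `FC(F)(F)[C:3]#[CH:9]`, trifluoropropyne. Its triple bond runs between C3 and C9. C3 carries the trifluoromethyl group. C9 is the terminal carbon and carries one hydrogen.

The product is `COC[c:7]1[n:1][s:6][cH:9][c:3]1C(F)(F)F`, an isothiazole. Its ring has five members: one nitrogen, one sulfur and three carbons. Going round the ring, the order is C7, N1, S6, C9, C3 and back to C7. The methoxymethyl group stays on C7, which is now a ring carbon with N1 and C3 as neighbours. The trifluoromethyl group stays on C3, which sits between C7 and C9, so the two substituents end up on adjacent ring carbons. C9 keeps its hydrogen and is the ring carbon bonded to S6. N1 and S6 stay bonded to each other and carry no substituent. The formal charges of the sulfur partner are gone from the product as drawn.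

For this reaction's class there is a card, counted over 59 reactions that we computed ourselves; as drawn, each is a 1,3-dipolar cycloaddition of a nitrile sulfide to an alkyne, and each has a path that joins its two ends; all of them are computed here along the path that bonds the substituted carbon of the alkyne to the carbon end of the dipole, and vary in the group on the nitrile sulfide's carbon and in the group on the triple bond. Energies are electronic energies at ωB97M-V/def2-TZVP//B3LYP-D3(BJ)/def2-SVP in the gas phase; a barrier counts from the separated molecules. The card's median barrier is 6.8 kcal/mol, and eight of ten of its barriers lie between 5.0 kcal/mol and 13.3 kcal/mol. How far such an estimate carries, the members show: left out in turn and given the median of the others, they are missed by 3.2 kcal/mol on the mean; for 37% of them the estimate lies within two kcal/mol. The card's estimate for this reaction, made without it, comes to 7.2 kcal/mol. Calculated, the barrier is 5.1 kcal/mol. Among the card's barriers this one lies at the lower edge of the span that holds eight of ten. At 2.1 kcal/mol too high, the estimate's miss is smaller than the card's mean error of 3.2 kcal/mol. At the saddle point, C7-C3 measures 2.31 Å to 2.45 Å in eight of ten of the card's reactions, 2.40 Å by the card's estimate and 2.38 Å in the calculation; S6-C9 measures 2.55 Å to 2.75 Å in eight of ten of the card's reactions, 2.65 Å by the card's estimate and 2.69 Å in the calculation. As judged by how far its bonds have changed, the saddle point is early.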